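`CC(C)/[CH:4]=[S+:3]/[O-:6].c1cc(C[C:2]#[CH:9])co1`

The ring in which the bonds change has five atoms, C4, S3, O6, C9 and C2, and it is assembled from two molecules in `CC(C)/[CH:4]=[S+:3]/[O-:6].c1cc(C[C:2]#[CH:9])co1>>CC(C)[C@@H:4]1[S:3][O:6][CH:9]=[C:2]1Cc1ccoc1`. One partner is a sulfur compound: C4 is double-bonded to S3, and S3 carries O6, with a formal positive charge on S3 and a formal negative charge on O6. C4 holds one hydrogen and an isopropyl group. The other partner is an alkyne, whose triple bond runs between C2 and C9 at the end of the chain. C9 holds one hydrogen, and C2 is joined through a methylene group to a furan ring. Two bonds form and none breaks: C4-C2 forms between the two carbons, and O6-C9 forms between the oxygen and the terminal carbon of the alkyne. In the same step C4-S3 drops to a single bond, and C2-C9 becomes a double bond. What is new in the product is a closed ring with sulfur and oxygen bonded to each other; C4 is now a stereocentre, and the formal charges are gone.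

For this reaction's class there is a card (the numbers of one class's reactions, counted together), made from 36 reactions that we computed ourselves; as drawn, each is a 1,3-dipolar cycloaddition of a sulfine (a thiocarbonyl oxide) to an alkyne; all of them pair a thiocarbonyl S-oxide with a terminal alkyne; for each the path counted is the one that bonds the substituted carbon of the alkyne to the carbon end of the dipole. All energies here are electronic, at ωB97M-V/def2-TZVP//B3LYP-D3(BJ)/def2-SVP in the gas phase, and a barrier is measured from the separated molecules. On the card the middle eight tenths of the barriers run from 17.3 kcal/mol to 25.4 kcal/mol, around a median of 22.4 kcal/mol. With each member left out in turn, the median of the others misses its barrier by 3.2 kcal/mol on the mean and comes within two kcal/mol for 31% of them. The estimate for this reaction is 23.0 kcal/mol: the median of the members beside it. The calculation on this reaction itself puts the barrier at 21.8 kcal/mol. That lies inside the span of the card's middle eight tenths. Estimate and calculation lie 1.2 kcal/mol apart, the estimate too high; on the mean the card errs by 3.2 kcal/mol, so this miss is the smaller. At the saddle point, the card has C4-C2 between 2.26 Å and 2.40 Å in eight of ten reactions and estimates 2.32 Å; calculated: 2.28 Å; the card has O6-C9 between 1.99 Å and 2.11 Å in eight of ten reactions and estimates 2.05 Å; calculated: 2.07 Å.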